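Which bonds change in the step `[C:5]1(/C(=C(\c2ccccc2[N+]([O-])=O)NO)C(=O)CC[CH:9]=1)[O:7][CH2:2][CH:6]=[CH2:3]>>C1C[C@@H:9]([C:5](=[O:7])/C(=C(/NO)c2c(cccc2)[N+](=O)[O-])C1=O)[CH2:3][CH:6]=[CH2:2]`, and how high is its barrier?

On C5 sit the ether oxygen O7 and a double bond to the ring carbon C9, which bears one hydrogen and a ring methylene. The ring carbon on the other side of C5 bears the exocyclic alkylidene unit, whose outer carbon carries a hydroxyamino group and an ortho-nitrophenyl ring. O7 holds the allyl chain through the methylene C2, and C6 and C3 form the terminal alkene of that chain. The ring is six-membered and also holds a ketone. Comparing the two sides, C3-C9 forms and C2-O7 breaks. C5-C9 drops to a single bond, O7-C5 rises to a double bond, C3-C6 falls to a single bond and C6-C2 becomes a double bond. In the product the allyl chain is bonded to C9 through C3, and C2 is its terminal methylene.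

In kind, the step is a Claisen shift of an allyl enol ether.

From the structures, the forecaster reasoned, mistakenly, that the alkylidene unit conjugated with the ring ketone would place the departing oxygen in a vinylogous ester-like system; in fact O7 is only cross-conjugated with that unit and cannot donate into the ketone. On the forecaster's premise, enolate-like character on that oxygen should find stabilization in this electron-poor framework, so the barrier should sit below that of the unsubstituted allyl vinyl ether. The forecaster judged that conjugation in the enol ether and attack at a substituted ring carbon would give back part of that gain. A polarization toward an allyl cation and an oxygen-stabilized anion should stretch the breaking bond C2-O7 beyond its value in the parent. The forming bond C3-C9 should remain long, since bond making was expected to be less advanced than bond breaking.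

Now to the transition state. As a yardstick, the computation shows C2-O7 at 1.42 Å at the reactant end of the path and a C3-C9 distance of 1.54 Å at the product end. The optimised structure has C3-C9 of length 2.20 Å and C2-O7 at 1.83 Å at the transition state. The guess of 2.30 Å for C3-C9 was 0.10 Å too long. On the breaking bond, the guess of 1.97 Å for C2-O7 was 0.14 Å too long.

The Wiberg bond orders stem from GFN2-xTB. The same structure has C3-C9 with a bond order of 0.34 in the transition structure and C2-O7 with a bond order of 0.52. Two further bonds at the reacting atoms appear as C5-C9 with a bond order of 1.42 and C3-C6 with a bond order of 1.55. Another pair appears as O7-C5 with a bond order of 1.30 and C6-C2 with a bond order of 1.33.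

How large is the barrier? Energies are gas-phase electronic energy, counted from the minimum on the reactant side, where nothing else is named. Both geometries and energies were produced by OrbMol v2, a neural network potential. This step has a barrier of 30.6 kcal/mol. The blind guess of 27.0 kcal/mol for the barrier ended up 3.6 kcal/mol too low. On the energy of the product, the calculation comes to a -23.1 kcal/mol reaction energy, from one end of the path to the other. A single starting conformer underlies the barrier. The potential stands in for ωB97M-V in def2-TZVPD. The energy of the saddle point was lowered by three tenths of a kcal/mol, a shift fitted to DFT on steps of this kind.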